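`Cl/[CH:6]=[CH:5]/COC/[CH:9]=[CH:1]/[CH:7]=[CH2:2]`

Chlorine sits on C6 and one methylene group of an ether tether sits on C5 in the reaction `Cl/[CH:6]=[CH:5]/COC/[CH:9]=[CH:1]/[CH:7]=[CH2:2]>>Cl[C@H:6]1[CH2:2][CH:7]=[CH:1][C@@H:9]2COC[C@@H:5]21`. The step drawn here, read from left to right, is an intramolecular Diels-Alder reaction.

The reactant `[CH2:2]=[CH:7]/[CH:1]=[CH:9]/COC/[CH:5]=[CH:6]/Cl` is a single open chain with no ring. C6 and C5 are joined by a double bond, and each of them carries one hydrogen; the chlorine and the tether are drawn trans across C6-C5. The four-carbon part of the chain runs through C9, C1, C7 and C2, with double bonds at C1-C9 and C2-C7 and a single bond at C7-C1. C2 is a bare methylene end. C7 and C1 each carry one hydrogen and no other group. C9 carries one hydrogen and the second methylene group of the tether, drawn trans to C7 across C1-C9. The tether runs from C5 through a methylene group, an oxygen atom and a further methylene group to C9, and the oxygen stands two bonds from each of these carbons.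

In the step, C2-C6 forms and C9-C5 forms. C6-C5 drops to a single bond, C2-C7 drops to a single bond, and C1-C9 drops to a single bond, while C7-C1 rises to a double bond. The product `Cl[C@H:6]1[CH2:2][CH:7]=[CH:1][C@@H:9]2COC[C@@H:5]21` has two new rings that share the new C9-C5 bond: a six-membered carbon ring and a five-membered ring that holds the oxygen. C6 keeps its chlorine and now also bears C2, a ring methylene, and C5, C6 and C9 are stereocentres with configurations as drawn.

The geometries come from B3LYP-D3(BJ)/def2-SVP; the barriers, electronic energies in the gas phase, count from the reactant at its lowest located minimum. This step's barrier reads 23.8 kcal/mol at B3LYP-D3(BJ)/def2-SVP and 25.8 kcal/mol at B3LYP-D3(BJ)/def2-TZVP, a move by +2.0 kcal/mol. For that change the class's median is +2.9 kcal/mol over 329 steps computed alike; eight of ten lie between +1.6 kcal/mol and +4.2 kcal/mol; this step lies inside that span. In eight of ten or more of these steps the class's median, added to the barrier at B3LYP-D3(BJ)/def2-SVP, gave the barrier at B3LYP-D3(BJ)/def2-TZVP to within 1.3 kcal/mol: on a next step of the class computed alike allow for that much. On this step itself 23.8 kcal/mol with the median added gives 26.7 kcal/mol, 0.9 kcal/mol from the 25.8 kcal/mol at B3LYP-D3(BJ)/def2-TZVP: within that allowance.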